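`C[C@@H]1[N:3]([CH3:4])[C@@H:9]1C`

Begin with the ring in which the bonds change: at the saddle point of this step the reacting atoms C4, N3, C9, H9 and H4 form a ring of five. Here is the reaction as drawn: `C[C@@H]1[N:3]([CH3:4])[C@@H:9]1C>>C[C@@H]1[N+:3]([CH2-:4])=[C:9]1C.[H][H]`. A class here gathers steps in which the same bonds change; in this step a hydrogen-hydrogen bond forms, two carbon-hydrogen bonds break and a carbon-nitrogen single bond becomes a double bond; its fellow members are steps that start from one molecule, from two public data sets, recomputed here. Of a structure only the changing bonds, and which of them have an atom in common, decide on membership; 7 non-hydrogen atoms is the largest member's size. What is the reactant? It is a single molecule built on a three-membered ring of N3, C9 and one further carbon. N3 carries a methyl group, and the carbon of that group is C4, which holds H4. C9 carries a methyl group of its own and the hydrogen H9. The further ring carbon carries a methyl group and a hydrogen. Which bonds break? C4-H4 breaks and C9-H9 breaks. Where do those two hydrogens end up? H9-H4 is the new bond, and they leave as one molecule of hydrogen. And what is new in the other product? C9-N3 rises to a double bond inside the three-membered ring, and C9 no longer bears a hydrogen. N3 now bears a formal positive charge, and C4, a methylene end on N3, bears a formal negative charge. The two barriers are taken from the minimum at the reactant end of the path; one level serves throughout, B3LYP-D3(BJ)/def2-SVP in the gas phase, for geometries and harmonic frequencies too; in this class one molecule passes through the saddle point. At absolute zero the vibrations still hold energy, the zero-point energy; its change up to the saddle point corrects the electronic barrier. This step has an electronic barrier of 80.8 kcal/mol; with zero-point energy it stands at 74.7 kcal/mol: a correction of -6.1 kcal/mol. 40 steps counted for the class: a median correction of -6.0 kcal/mol, four in five between -6.4 kcal/mol and -5.3 kcal/mol; this step's correction lies inside that range. With only the electronic barrier of a further step in hand: take off 6.0 kcal/mol, keep 0.7 kcal/mol as margin; at least four of five counted steps lay inside. 80.8 kcal/mol less 6.0 kcal/mol leaves 74.8 kcal/mol; computed: 74.7 kcal/mol; the gap, 0.1 kcal/mol, lies inside the margin. On the same geometries the more reliable ωB97M-V/def2-TZVP gives this step an electronic barrier of 89.8 kcal/mol.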